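Start with what the drawings show. The diene `[CH2:4]=[CH:2]/[CH:8]=[CH:3]/F` carries a fluorine on its end carbon C3, while the other end, C4, is a plain methylene. The alkene partner `CO/[CH:6]=[CH:7]/C#N` has a methoxy group on C6 and a cyano group on C7. In the product `CO[C@H:6]1[CH2:4][CH:2]=[CH:8][C@@H:3](F)[C@@H:7]1C#N` a six-membered ring has closed. C4-C6 forms and C3-C7 forms. C2-C8 rises to a double bond, whereas C4-C2, C8-C3 and C6-C7 each drop to a single bond. That puts fluorine, cyano and methoxy on three neighbouring ring carbons. The transition state is a ring of six reacting atoms, in the exo arrangement.

How high should the climb be? The forecaster reasoned that the cyano group would speed up the alkene partner. It thought that the methoxy group would push density back and cancel part of that help. To the forecaster the fluorine should be only a small disturbance of the diene. For the energy released, the forecaster argued that trading two pi bonds for two sigma bonds should pay well, and it expected the neighbouring fluorine and cyano groups to trim the gain slightly.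

Now to the energies, with the convention up front: barriers are counted from the separated molecules; unless something else is named they are given in electronic energy, in the gas phase, at ωB97M-V/def2-TZVP//B3LYP-D3(BJ)/def2-SVP. For this saddle point the calculation finds a barrier in electronic energy above the separated molecules at ωB97M-V/def2-TZVP//B3LYP-D3(BJ)/def2-SVP in the gas phase that comes to 25.6 kcal/mol. On the height of the climb, the blind forecast of 23.5 kcal/mol for the barrier in electronic energy above the separated molecules at ωB97M-V/def2-TZVP//B3LYP-D3(BJ)/def2-SVP in the gas phase lies 2.1 kcal/mol under the calculated value. The ring closure comes with a -40.0 kcal/mol reaction energy in electronic energy between the separate, relaxed molecules of the two sides at ωB97M-V/def2-TZVP//B3LYP-D3(BJ)/def2-SVP in the gas phase. The blind forecast of -38.0 kcal/mol for the reaction energy in electronic energy between the separate, relaxed molecules of the two sides at ωB97M-V/def2-TZVP//B3LYP-D3(BJ)/def2-SVP in the gas phase lies 2.0 kcal/mol over the calculated value and counts as a hit.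

That one saddle point can be quoted in several other ways. Take the kind of energy to begin with. With the vibrations counted at rest, going from electronic energy to electronic energy with zero-point energy at B3LYP-D3(BJ)/def2-SVP in the gas phase raises the barrier, counted from the separated molecules, by 1.4 kcal/mol. The enthalpy of activation is the heat content of the transition state minus that of the starting materials, thermal energy included. Here going from electronic energy to enthalpy at B3LYP-D3(BJ)/def2-SVP in the gas phase moves the barrier, counted from the separated molecules, by 0.6 kcal/mol, which counts as about the same. The next rung is free energy, where going from electronic energy to free energy (harmonic, 1 atm) at B3LYP-D3(BJ)/def2-SVP in the gas phase raises the barrier, counted from the separated molecules, by 14.4 kcal/mol. With the soft vibrations handled after Grimme, the result is a barrier in free energy (low modes after Grimme, 1 atm) above the separated molecules at ωB97M-V/def2-TZVP//B3LYP-D3(BJ)/def2-SVP in the gas phase that comes to 40.6 kcal/mol. Changing the standard state as well leaves a barrier in free energy (low modes after Grimme, 1 M) above the separated molecules at ωB97M-V/def2-TZVP//B3LYP-D3(BJ)/def2-SVP in the gas phase that comes to 38.7 kcal/mol.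

The other choice is where the count begins. The two partners can first settle into a complex, and from there the same saddle point has a barrier in electronic energy above the complex of the two partners at ωB97M-V/def2-TZVP//B3LYP-D3(BJ)/def2-SVP in the gas phase that comes to 28.2 kcal/mol. In free energy from that complex the calculation reports a barrier in free energy (low modes after Grimme, 1 atm) above the complex of the two partners at ωB97M-V/def2-TZVP//B3LYP-D3(BJ)/def2-SVP in the gas phase that comes to 30.8 kcal/mol. As for the distance between the two zeros, counted from the complex of the two partners the barrier in electronic energy at B3LYP-D3(BJ)/def2-SVP in the gas phase is 4.2 kcal/mol higher than counted from the separated molecules. One caution: in a basis of this size each partner borrows the other's basis functions once the two are close, which lowers the complex and the transition state by a few kcal/mol against the separated molecules (basis-set superposition).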